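`COc1ccccc1[C@:2]1(C)[CH2:7][C:4](=O)[O:6]1`

Bonds to sort out here: C7-C4 breaks and C2-O6 breaks, and both are ring bonds. No connection forms between atoms that start out unbonded. C7-C2 rises to a double bond, and O6-C4 rises to a double bond. The whole step as drawn is `COc1ccccc1[C@:2]1(C)[CH2:7][C:4](=O)[O:6]1>>COc1ccccc1[C:2](C)=[CH2:7].O=[C:4]=[O:6]`.

The reactant is `COc1ccccc1[C@:2]1(C)[CH2:7][C:4](=O)[O:6]1`, a cyclic ester. Its ring holds four atoms: three carbons and one oxygen. Going round by label, C2 is bonded to C7 and O6, and C4 closes the loop between C7 and O6. C4 is the ester's carbonyl carbon. Its carbonyl oxygen carries no label, sits outside the ring and stays on C4 all the way. O6 is the ring oxygen, the single-bonded oxygen of the ester. C7 is a plain methylene with two hydrogens and no other group on it. C2 is the fully substituted ring carbon: besides O6 and C7 it carries a methyl group and a benzene ring. That benzene ring has a methoxy group on the position next to the one bonded to C2, so the methoxy group is ortho. C2 is also drawn as a stereocentre with one defined configuration.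

Two molecules come out, `[CH2:7]=[C:2](C)c1ccccc1OC` and `O=[C:4]=[O:6]`. The ring is gone, and its four atoms have split into two pairs, C2 with C7 and C4 with O6. `[CH2:7]=[C:2](C)c1ccccc1OC` is the alkene, with C2 and C7 as its two alkene carbons. C7 ends up as the terminal methylene. C2 keeps its methyl group and its ortho-methoxyphenyl group, and it is no longer a stereocentre. The methoxy group stays where it was on the benzene ring. `O=[C:4]=[O:6]` is carbon dioxide, built from C4, O6 and the unlabelled carbonyl oxygen.

A card of this reaction's class is counted over 30 reactions that we have computed ourselves, each with a path that joins its two ends; each is, as drawn, a loss of carbon dioxide from a beta-lactone ([2+2] cycloreversion to an alkene); all of them start from a 4,4-disubstituted beta-lactone, and vary in the group on the ring carbon of the beta-lactone that bears the ring oxygen and a methyl group; this reaction, of which the same holds, is not among them. A barrier counts from the minimum at the reactant end of the path; all energies are electronic, at ωB97M-V/def2-TZVP//B3LYP-D3(BJ)/def2-SVP in the gas phase. From 36.6 kcal/mol to 41.0 kcal/mol run the middle eight tenths of the card's barriers; their median, 38.9 kcal/mol, is what the card estimates for this reaction. With each member left out in turn, the median of the others misses its barrier by 1.5 kcal/mol on the mean and comes within two kcal/mol for 70% of them. For this reaction the calculation gives a barrier of 34.6 kcal/mol. That lies under the lower end of the span of the card's middle eight tenths. At 4.3 kcal/mol too high, the estimate's miss is larger than the card's mean error of 1.5 kcal/mol. At the saddle point, C7-C4: between 1.69 Å and 1.76 Å in eight of ten of the card's reactions, 1.73 Å in their median, which is the estimate, 1.67 Å in the calculation, 0.06 Å apart; C2-O6: between 2.18 Å and 2.29 Å in eight of ten of the card's reactions, 2.23 Å in their median, which is the estimate, 2.30 Å in the calculation, 0.07 Å apart. As judged by how far its bonds have changed, the saddle point is central.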